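`C[c:10]1[n:3][cH:8][cH:9][n:4][n:5]1.CC(=O)N[C:11](C)=[CH2:6]`

Two bonds to make, C10-C11 and C9-C6, in the step as drawn: `C[c:10]1[n:3][cH:8][cH:9][n:4][n:5]1.CC(=O)N[C:11](C)=[CH2:6]>>CC(=O)N[C@@:11]1(C)[C@:10]2(C)[N:3]=[CH:8][C@@H:9]([N:4]=[N:5]2)[CH2:6]1`. The step drawn here, read from left to right, is a Diels-Alder reaction of an azine with an alkene.

On the left stands a six-membered ring of three nitrogens and three carbons, a methyl-substituted triazine. Its ring atoms run C10, N3, C8, C9, N4, N5, and N5 closes back onto C10. The partner is an alkene whose double bond is C11-C6. C11 carries a methyl group and the nitrogen of an acetamide group, and C6 is a methylene end. The new bond C10-C11 joins the ring carbon that bears the methyl group to the carbon that bears the amide nitrogen. The new bond C9-C6 joins a ring carbon bearing one hydrogen to the methylene end. Nothing breaks outright. C11-C6 drops to a single bond. C10-N5, C10-N3, N4-C9 and C8-C9 each drop to a single bond. N5-N4 and N3-C8 each rise to a double bond. The product is one molecule, a bicycle with C10 and C9 as bridgeheads, and three two-atom bridges link them: N3 with C8, N5 with N4, C11 with C6.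

Electronic energies in the gas phase are used throughout; by reaction energy is meant the difference between the separate, relaxed molecules of the two sides; one set of geometries, optimised at B3LYP-D3(BJ)/def2-SVP, serves both levels. This step's reaction energy is -9.7 kcal/mol at B3LYP-D3(BJ)/def2-SVP and -15.4 kcal/mol at ωB97M-V/def2-TZVP; that is a shift of -5.7 kcal/mol. Among the 586 steps counted for this class, the same change of level shifts the reaction energy by -3.8 kcal/mol in the median, by -5.1 kcal/mol to -2.7 kcal/mol in eight of ten; this step, one of those counted, lies under that span. On a further step of the class, take 3.8 kcal/mol off the value at B3LYP-D3(BJ)/def2-SVP, and the result estimates its reaction energy at ωB97M-V/def2-TZVP, allowing 1.3 kcal/mol, that span's farthest reach from its median; the margin tells how well the one level can stand in for the other in this class, not how accurate either is. On this step: -9.7 kcal/mol less 3.8 kcal/mol gives -13.5 kcal/mol; at ωB97M-V/def2-TZVP the calculation gives -15.4 kcal/mol; 1.9 kcal/mol apart, outside the margin.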